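`CC(C)/[CH:5]=[S+:8]/[O-:4].c1cc([CH:2]=[CH2:7])cs1`

Five atoms make up the ring in which the bonds change: C5, S8, O4, C2 and C7. The reaction as drawn is `CC(C)/[CH:5]=[S+:8]/[O-:4].c1cc([CH:2]=[CH2:7])cs1>>CC(C)[C@@H:5]1[S:8][O:4][C@@H:2](c2ccsc2)[CH2:7]1`. As drawn, from left to right, this step is a 1,3-dipolar cycloaddition of a sulfine (a thiocarbonyl oxide) to an alkene.

Read from left to right, the sulfine is `CC(C)/[CH:5]=[S+:8]/[O-:4]`: C5 carries an isopropyl group and one hydrogen and is double-bonded to S8; S8 bears the formal positive charge and is bonded to O4, which bears the formal negative charge. So the three atoms C5, S8 and O4 form the dipole. The alkene `[CH2:7]=[CH:2]c1ccsc1` has C7 as its methylene end and C2 as the carbon that carries the thiophene ring. Two bonds form: C5-C7 links carbon to carbon, and O4-C2 links oxygen to carbon. C5-S8 drops to a single bond, and C7-C2 drops to a single bond. In the drawn product S8 lies between C5 and O4, C7 lies between C5 and C2, and the isopropyl group and the thiophene ring stand on C5 and C2, both stereocentres as drawn. What the drawing leaves open concerns the energy along the path and the timing of the two new bonds.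

What follows is electronic energy at B3LYP-D3(BJ)/def2-SVP in the gas phase wherever nothing else is named, with each barrier counted from the complex of the two partners. Bond orders are Wiberg bond orders in the IAO basis.

Where does the transition state lie? The transition state comes at 40% of the stretch of the path in which the bonds change. The bonds to look at there are C5-C7 and O4-C2: at 40% of the stretch of the path in which the bonds change the electronic energy at B3LYP-D3(BJ)/def2-SVP in the gas phase is 16.7 kcal/mol above the complex of the two partners, with C5-C7 at 2.09 Å (bond order 0.46), O4-C2 at 2.42 Å (0.22).

How high is this saddle point? The climb comes out as a 16.7 kcal/mol barrier in electronic energy above the complex of the two partners at B3LYP-D3(BJ)/def2-SVP in the gas phase. Beside it stands a 24.4 kcal/mol barrier in electronic energy above the complex of the two partners at ωB97M-V/def2-TZVP//B3LYP-D3(BJ)/def2-SVP in the gas phase.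

How far have the two forming bonds come at this saddle point? The two forming bonds have made 35% of their change in bond order at the transition state, on average: by that measure (under 40% early, over 60% late) it is early; where it lies on the way, in per cent of the stretch, is another measure.

Do C5-C7 and O4-C2 change together or one after the other? Along the path C5-C7 changes before O4-C2. C5-C7 reaches half of its change at 42% of the stretch of the path in which the bonds change, and O4-C2 reaches half of its change at 65% of that stretch. Along the path the bonds change in one stage.

Then the bonds to look at are C5-C7 and O4-C2: at 99% of the stretch of the path in which the bonds change the electronic energy at B3LYP-D3(BJ)/def2-SVP in the gas phase is 19.2 kcal/mol below the complex of the two partners, with C5-C7 at 1.55 Å (bond order 0.99), O4-C2 at 1.63 Å (0.83). At 99% of that stretch the path is not yet at its end: the energy there lies 12.8 kcal/mol above the minimum at the product end of the path. The calculation gives a reaction energy in electronic energy between the minima at the two ends of the path at B3LYP-D3(BJ)/def2-SVP in the gas phase that comes to -32.0 kcal/mol. The def2-SVP basis is too small for the bonds of oxidised sulfur. On the same geometries the more reliable ωB97M-V/def2-TZVP gives this step a reaction energy of -27.6 kcal/mol.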